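Start with the bonds in `CO[C:9](C)=[C:7]=O.CC(C)[CH:5]=[O:4]>>CO[C@:9]1(C)[C:7](=O)[O:4][C@H:5]1C(C)C`: C9-C5 forms, C7-O4 forms, C9-C7 drops to a single bond, and C5-O4 drops to a single bond.

The step drawn here, read from left to right, is a [2+2] cycloaddition of a ketene with a carbonyl compound to a beta-lactone.

The left-hand partner is the ketene. C9 and C7 are joined by a double bond, and C7 has a second double bond to its terminal oxygen. That oxygen has no label and appears nowhere in the bond list. C7 carries no substituent of its own. C9 is the substituted end of the ketene: it bears a methoxy group, attached through the methoxy oxygen, and a methyl group.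

The other partner is an aldehyde, isobutyraldehyde. C5 has its double bond to O4, one hydrogen and an isopropyl group. O4 is bonded to C5 alone.

Note the pairing of the ends. The substituted ketene carbon C9 bonds to the aldehyde carbon C5, and the central ketene carbon C7 bonds to the aldehyde oxygen O4. The methoxy oxygen and the terminal oxygen on C7 gain no new bond. Every atom of both partners ends up in the one product.

What is new in the product is a four-membered ring of C9, C7, O4 and C5. C7 is now a ring carbonyl carbon, bonded to O4 and C9 and double-bonded to its terminal oxygen. C9 bears the methoxy and methyl groups and is bonded to C7 and C5. C5 bears the hydrogen and the isopropyl group and is bonded to O4 and C9. Both C9 and C5 are drawn as stereocentres.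

Both barriers are electronic energies in the gas phase, counted from the separated molecules, on geometries from B3LYP-D3(BJ)/def2-SVP.

The barrier of this step: 16.9 kcal/mol at B3LYP-D3(BJ)/def2-SVP; 20.7 kcal/mol at B3LYP-D3(BJ)/def2-TZVP; the move, +3.8 kcal/mol.

Eight of ten of the 357 steps of its class computed alike show a move between +2.2 kcal/mol and +4.1 kcal/mol, with a median of +3.0 kcal/mol: this step lies inside that span.

In eight of ten or more of these steps the class's median, added to the barrier at B3LYP-D3(BJ)/def2-SVP, gave the barrier at B3LYP-D3(BJ)/def2-TZVP to within 1.1 kcal/mol: on a next step of the class computed alike allow for that much.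

Tried on this step: 19.9 kcal/mol expected, 20.7 kcal/mol found at B3LYP-D3(BJ)/def2-TZVP: off by 0.8 kcal/mol, inside the allowance.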